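The bonds to make and break are read off `C1CC12[CH2:9][N:3]1[CH2:7][C@H:4]21>>C1CC12[CH2:9][C@@H:4]2[N:3]=[CH2:7]`: C4-C9 forms, while C7-C4 and N3-C9 break. A carbon-carbon bond forms, a carbon-carbon bond breaks, a carbon-nitrogen bond breaks and a carbon-nitrogen single bond becomes a double bond: this pattern the step shares with the other members of its class, steps that start from one molecule, all from two public data sets, all recomputed alike. Of a structure only the changing bonds, and which of them have an atom in common, decide on membership; 10 non-hydrogen atoms is the largest member's size.

The starting molecule is a bicyclic amine with a cyclopropane attached at one corner, seven non-hydrogen atoms in all. N3 carries three carbons, C4, C7 and C9, and no hydrogen. C4 bears one hydrogen and is bonded to N3, C7 and an unlabelled spiro carbon. C7 is a methylene linking N3 and C4, so these three atoms make a three-membered ring. C9 is another methylene, bonded to N3 and the spiro carbon. N3, C9, the spiro carbon and C4 therefore make a four-membered ring, which shares the edge between N3 and C4 with the three-membered ring. The spiro carbon is also a corner of the cyclopropane, whose other two carbons are unlabelled methylenes. In the product, C4-C9 closes a new three-membered ring with the spiro carbon, which now stands at the centre of a spiropentane. C7-N3 rises to a double bond, and this imine hangs from C4 through N3, with C7 as its terminal methylene. At the saddle point the reacting atoms form a ring of four atoms.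

Counted from the minimum at the reactant end of the path: electronic energies, gas phase, geometries from B3LYP-D3(BJ)/def2-SVP throughout. The barrier of this step: 71.9 kcal/mol at B3LYP-D3(BJ)/def2-SVP; 71.5 kcal/mol at ωB97M-V/def2-TZVP; the move, -0.4 kcal/mol. Eight of ten of the 162 steps of its class computed alike show a move between -2.4 kcal/mol and +4.5 kcal/mol, with a median of +2.0 kcal/mol: this step lies inside that span. Here the allowance outweighs the class's median move, +2.0 kcal/mol; what carries over to a next step computed alike is the barrier at B3LYP-D3(BJ)/def2-SVP plus the class's median, with an allowance of 4.4 kcal/mol, as an estimate of the barrier at ωB97M-V/def2-TZVP: the sum lay that near in eight of ten or more of the steps counted. For this step the sum of 71.9 kcal/mol and the median is 73.9 kcal/mol; the barrier at ωB97M-V/def2-TZVP is 71.5 kcal/mol, 2.4 kcal/mol away, within the allowance; without the median the distance is 0.4 kcal/mol; on this step the median added makes the miss larger, not smaller. This step is one of the 162 steps counted.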